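`CN(C)C(=O)[C:1]([S:3][CH2:8][CH:5]=[CH2:6])=[CH2:4]`

A: The dimethylamide group sits on C1, beside S3 and the methylene end C4, and S3 bears the allyl chain C8, C5, C6: `CN(C)C(=O)[C:1]([S:3][CH2:8][CH:5]=[CH2:6])=[CH2:4]>>CN(C)C(=O)[C:1](=[S:3])[CH2:4][CH2:6][CH:5]=[CH2:8]`.

The step drawn here, read from left to right, is a Claisen-type [3,3]-sigmatropic rearrangement of an allyl vinyl or allyl aryl ether, sulfide or amine.

B: Which bonds change?

A: C4-C6 forms and S3-C8 breaks. C1-S3 rises to a double bond, C8-C5 rises to a double bond, C4-C1 drops to a single bond and C5-C6 drops to a single bond. At the transition state the reacting atoms form a ring of six atoms, in a boat shape.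

B: What would one expect for the barrier from these structures?

A: The forecaster reasoned that the long and weak carbon-sulfur single bond should cost less to break than its all-carbon or oxygen counterparts. It thought that the dimethylamide group would stabilize both ends and the transition state about equally. It judged that the boat would carry a penalty over a chair. The forecaster concluded that the barrier should sit at the chair value plus that penalty.

B: And the reaction energy?

A: The forecaster argued that a carbon-carbon single bond replacing a carbon-sulfur single bond would be a strong gain. It reasoned that a weaker carbon-sulfur pi bond replacing a carbon-carbon pi bond would take back part of that gain. It concluded that the step should run downhill.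

B: On what footing do the numbers stand?

A: Barriers are counted from the reactant at its lowest located minimum; unless something else is named they are given in electronic energy, in the gas phase, at ωB97M-V/def2-TZVP//B3LYP-D3(BJ)/def2-SVP.

B: How high is the climb?

A: The calculation gives a barrier of 29.6 kcal/mol in electronic energy above the reactant at its lowest located minimum at ωB97M-V/def2-TZVP//B3LYP-D3(BJ)/def2-SVP in the gas phase. The blind forecast of 33.0 kcal/mol for the barrier in electronic energy above the reactant at its lowest located minimum at ωB97M-V/def2-TZVP//B3LYP-D3(BJ)/def2-SVP in the gas phase came out 3.4 kcal/mol too high.

B: Now add the vibrations, one kind of energy at a time.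

A: Zero-point energy brings a barrier of 29.4 kcal/mol in electronic energy with zero-point energy above the reactant at its lowest located minimum at ωB97M-V/def2-TZVP//B3LYP-D3(BJ)/def2-SVP in the gas phase. Enthalpy brings a barrier of 28.8 kcal/mol in enthalpy above the reactant at its lowest located minimum at ωB97M-V/def2-TZVP//B3LYP-D3(BJ)/def2-SVP in the gas phase. Next comes a barrier of 30.4 kcal/mol in free energy (harmonic, 1 atm) above the reactant at its lowest located minimum at ωB97M-V/def2-TZVP//B3LYP-D3(BJ)/def2-SVP in the gas phase. Changing the standard state gives a barrier of 30.4 kcal/mol in free energy (harmonic, 1 M) above the reactant at its lowest located minimum at ωB97M-V/def2-TZVP//B3LYP-D3(BJ)/def2-SVP in the gas phase.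

B: What does the treatment of low modes after Grimme do?

A: It places each vibration's entropy between that of a harmonic oscillator and that of a free rotor, the softer the vibration the closer to the rotor, while zero-point energy and enthalpy stay harmonic. That treatment yields a barrier of 30.1 kcal/mol in free energy (low modes after Grimme, 1 atm) above the reactant at its lowest located minimum at ωB97M-V/def2-TZVP//B3LYP-D3(BJ)/def2-SVP in the gas phase. With the other standard state it yields a barrier of 30.1 kcal/mol in free energy (low modes after Grimme, 1 M) above the reactant at its lowest located minimum at ωB97M-V/def2-TZVP//B3LYP-D3(BJ)/def2-SVP in the gas phase.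

B: And the starting point of the count?

A: The minimum at the end of the path is a starting point of its own, and from there the saddle point stands at a barrier of 29.6 kcal/mol in electronic energy above the minimum at the reactant end of the path at ωB97M-V/def2-TZVP//B3LYP-D3(BJ)/def2-SVP in the gas phase.

B: Where does the step lead?

A: The step has a reaction energy of -1.1 kcal/mol in electronic energy between the minima at the two ends of the path at ωB97M-V/def2-TZVP//B3LYP-D3(BJ)/def2-SVP in the gas phase. It also shows a reaction energy of -3.7 kcal/mol in electronic energy between the minima at the two ends of the path at B3LYP-D3(BJ)/def2-SVP in the gas phase. It further carries a reaction energy of -2.9 kcal/mol in electronic energy between the separate, relaxed molecules of the two sides at ωB97M-V/def2-TZVP//B3LYP-D3(BJ)/def2-SVP in the gas phase. The blind forecast of -7.0 kcal/mol for the reaction energy in electronic energy between the separate, relaxed molecules of the two sides at ωB97M-V/def2-TZVP//B3LYP-D3(BJ)/def2-SVP in the gas phase came out 4.1 kcal/mol too low.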